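How far along its path does the saddle point lie when this diazo compound adds to this bromoalkyne, and where does that stand among steps of the same class?

Let us start with the ring of atoms in which the bonds change, and read it off the reaction as drawn: `C[Si](C)(C)[CH:6]=[N+:2]=[N-:8].C[C:9]#[C:7]Br>>C[Si](C)(C)[C@H:6]1[N:2]=[N:8][C:9](C)=[C:7]1Br`. At the saddle point the reacting atoms form a ring of five atoms: C6, N2, N8, C9 and C7. The step drawn here, read from left to right, is a 1,3-dipolar cycloaddition of a diazo compound to an alkyne.

Take the two molecules one at a time. The diazo compound `C[Si](C)(C)[CH:6]=[N+:2]=[N-:8]` brings a chain of three atoms: C6, N2 and N8. C6 is the carbon end of that chain, N2 is the central nitrogen with a formal positive charge, and N8 is the terminal nitrogen with a formal negative charge. C6 carries one hydrogen and a trimethylsilyl group, attached through silicon. The alkyne `C[C:9]#[C:7]Br` brings two atoms, C7 and C9, joined by a triple bond. C7 bears the bromine atom, and C9 bears a methyl group.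

Now go through the bonds one by one. Two bonds form, and each joins one molecule to the other. C6-C7 forms, linking the carbon end of the diazo compound to the alkyne carbon with the bromine. N8-C9 forms, linking the terminal nitrogen to the alkyne carbon with the methyl group. Nothing breaks outright in this step. C6-N2 drops to a single bond. C7-C9, a triple bond in the alkyne, is a double bond in the product. The formal charges on N2 and N8 are gone from the drawing of the product.

That product is `C[C:9]1=[C:7](Br)[C@@H:6]([Si](C)(C)C)[N:2]=[N:8]1`, a neutral ring. Its C6 has four single bonds, to hydrogen, silicon, N2 and C7, and it is drawn as a stereocentre. C7 keeps its bromine and C9 keeps its methyl group, with the double bond between these two carbons. Each of the three reacting carbons therefore carries one group beyond the ring: trimethylsilyl on C6, bromine on C7 and methyl on C9. N2 and N8 carry no group at all.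

Counted from the complex of the two partners, the energies are electronic, at B3LYP-D3(BJ)/def2-SVP in the gas phase; how far a bond has come is measured by the share made of its change in Wiberg bond order from end to end of the path. The barrier comes to 19.1 kcal/mol, the reaction energy to -54.3 kcal/mol. The saddle point has C6-C7 at 2.25 Å (bond order 0.31) and N8-C9 at 2.36 Å (bond order 0.23). On the mean the two forming bonds have come 24% of their way at the saddle point; the 233 steps of its class computed alike show a median of 27%, eight of ten between 23% and 30%: this step lies at the lower edge of that span, within a point of its end. Up to a reaction energy of -44.0 kcal/mol, their median, these steps make up the more downhill half, with saddle points at a median of 25%; the other half at 28%: in this class the bonds have come less far at the saddle points of the more downhill steps; this step is of the more downhill half. Three classes, computed alike and ordered by their median reaction energies, each with that median and, behind it, the median of how far the bonds have come at its saddle points: this step's own class, 233 steps: -44.0 kcal/mol, 27%; 45 steps of the kind a 1,3-dipolar cycloaddition of an azimine to an alkene: -26.9 kcal/mol, 39%; 67 steps of the kind a [1,7]-sigmatropic hydrogen shift: -3.7 kcal/mol, 49%. A next step of this step's class has 4 points to allow for around the class's median: eight of ten or more of its steps keep within that; less far the more downhill that next step is.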